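The forecaster's first thought went to how unequal the two ends of the drawn step might be. The step as drawn is `CC(=O)O/[CH:7]=[CH:2]/[CH:5]=[CH2:4].O=C[C:9](F)=[CH2:8]>>CC(=O)O[C@H:7]1[CH:2]=[CH:5][CH2:4][CH2:8][C@@:9]1(F)C=O`. The step drawn here, read from left to right, is a Diels-Alder reaction. Partner A is `[CH2:4]=[CH:5]/[CH:2]=[CH:7]/OC(C)=O`, which bears C2, C4, C5 and C7, and partner B is `[CH2:8]=[C:9](F)C=O`, which bears C8 and C9.

Partner A is a chain of four carbons, C7, C2, C5 and C4, with double bonds C7-C2 and C5-C4, and C7 bears the acetoxy group through its oxygen. Partner B has the double bond C8-C9, with a bare methylene end at C8, while C9 bears a fluorine and a formyl group. In the drawing C4-C8 and C7-C9 form and the product carries a six-membered ring. C5-C2 rises to a double bond, whereas C4-C5, C2-C7 and C8-C9 each drop to a single bond.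

The forecaster reasoned that the acetoxy group on C7 would push electron density along the chain and make C4 the most nucleophilic carbon. It expected the aldehyde group to pull density out of partner B and leave C8 the most electrophilic carbon. The forecaster concluded that the C4-C8 pair would have the strongest orbital match. That bond should be well advanced at the transition state, it reasoned, since both of its atoms would be bare methylene carbons. The forecaster expected C7-C9 to lag, since that contact would join two substituted carbons and be electronically weaker. The forecaster concluded that the transition state would be early, with the stronger bond only partly made and the second barely begun. For the free-energy barrier it expected an electronic climb suited to an activated partner B, plus the cost of bringing two molecules together.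

The optimised saddle point has a single imaginary frequency of 463i cm-1. Along the path the bonds change in one stage. Between the two methylene ends the structure shows a C4-C8 distance of 2.02 Å at the transition state. The forecast of 2.15 Å for C4-C8 proved 0.13 Å too long, which counts as a hit. At the other end of the new ring stands a C7-C9 distance of 2.64 Å. The forecast of 2.55 Å for C7-C9 proved 0.09 Å too short, which counts as a hit. The finished ring has a C4-C8 distance of 1.54 Å at the product end of the path and a C7-C9 distance of 1.55 Å.

How far has each bond come at the saddle point? The charges are IAO charges and the bond orders are of Wiberg's kind, in the IAO basis, at B3LYP-D3(BJ)/def2-SVP. On these measures, C4-C8 has covered 49% of the way to its product bond order at the transition state, and C7-C9 has covered 16% of the way to its product bond order. The two forming bonds have made 32% of their change in bond order on average. The chain of partner A shows a C5-C2 bond order of 1.36, a C4-C5 bond order of 1.42 and a C2-C7 bond order of 1.52. In partner B the drawn double bond stands at a C8-C9 bond order of 1.40. The motion across the saddle point can be read as well: C4-C8 makes up 87% of the stretching of the two forming bonds in the imaginary mode, and C7-C9 makes up 13% of the stretching of the two forming bonds in the imaginary mode. The blind forecast that the transition state would be early holds: this is an early transition state.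

The energies remain, and here the level is ωB97M-V/def2-TZVP//B3LYP-D3(BJ)/def2-SVP in the gas phase, energies are told in free energy (harmonic, 1 M) and a barrier is measured from the separated molecules, save where something else is named. Over the whole step the calculation has a reaction energy of -30.5 kcal/mol in free energy (harmonic, 1 M) between the separate, relaxed molecules of the two sides at ωB97M-V/def2-TZVP//B3LYP-D3(BJ)/def2-SVP in the gas phase. What does reaching the saddle point cost each partner? The electronic distortion energy of partner B at B3LYP-D3(BJ)/def2-SVP in the gas phase, 9.9 kcal/mol, is smaller than that of partner A, 16.6 kcal/mol. Set against this cost is an electronic interaction energy of -17.9 kcal/mol between the two distorted partners at the transition state at B3LYP-D3(BJ)/def2-SVP in the gas phase. In electronic energy the step shows a barrier that comes to 8.5 kcal/mol in electronic energy above the separated molecules at B3LYP-D3(BJ)/def2-SVP in the gas phase. Continuum models of the medium offer one more view of that electronic quantity. The barrier, counted from the separated molecules, falls by 1.8 kcal/mol on the way from the gas phase into the SMD (solvation model based on density) continuum model of acetonitrile, at B3LYP-D3(BJ)/def2-SVP, in electronic energy. The barrier, counted from the separated molecules, moves by 0.9 kcal/mol on the way from the gas phase into the SMD (solvation model based on density) continuum model of toluene, at B3LYP-D3(BJ)/def2-SVP, in electronic energy: the two values count as about the same. Turning to free energy, the barrier in free energy (harmonic, 1 M) above the separated molecules in the gas phase, always with the saddle point and the minima on both sides as optimised at B3LYP-D3(BJ)/def2-SVP, comes to 21.2 kcal/mol at B3LYP-D3(BJ)/def2-SVP, 26.7 kcal/mol at M06-2X/6-311+G(d,p), 24.9 kcal/mol at M06-2X/6-31G(d), 29.7 kcal/mol at ωB97X-D/def2-TZVP and 29.6 kcal/mol at ωB97M-V/def2-TZVP. The blind forecast of 25.0 kcal/mol for the barrier in free energy (harmonic, 1 M) above the separated molecules at ωB97M-V/def2-TZVP//B3LYP-D3(BJ)/def2-SVP in the gas phase proved 4.6 kcal/mol too low.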